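`C[Se@@:9]([CH2:7][C:5](N1CCCC1)=[CH2:3])=[O:6]`

On the left of the arrow, Se9 carries a methyl group, the oxygen O6 and the methylene carbon C7, and it is drawn with a defined configuration. C7 is bonded to C5, which bears the nitrogen of a pyrrolidine ring and a double bond to the methylene end C3: `C[Se@@:9]([CH2:7][C:5](N1CCCC1)=[CH2:3])=[O:6]>>C[Se:9][O:6][CH2:3][C:5](N1CCCC1)=[CH2:7]`. The step drawn here, read from left to right, is a [2,3]-sigmatropic rearrangement of an allylic sulfoxide or selenoxide (the Mislow-Evans type). The left-hand molecule, `[CH2:3]=[C:5]([CH2:7][Se@:9](C)=[O:6])N1CCCC1`, is an allylic selenoxide and also an enamine, with the selenium-oxygen link drawn as a double bond and no formal charges. C3 and C7 each bear two hydrogens and no further group. The right-hand molecule, `[CH2:7]=[C:5]([CH2:3][O:6][Se:9]C)N1CCCC1`, is an isomer of it and a selenenate ester: Se9 holds the methyl group and a single bond to O6, O6 is bonded to C3, and C5 carries the pyrrolidine nitrogen and a double bond to C7, now the methylene end. No configuration is drawn at Se9 on this side. The new bond on the product side is C3-O6, and the bond that is gone is C7-Se9. Se9-O6 drops to a single bond, C3-C5 drops to a single bond, and C5-C7 rises to a double bond. The reacting atoms form a ring of five atoms at the transition state. One set of geometries, optimised at B3LYP-D3(BJ)/def2-SVP, serves both levels; a reaction energy is the difference between the reactant and the product, each at its lowest located minimum; all energies are electronic energies in the gas phase. This step's reaction energy is -17.6 kcal/mol at B3LYP-D3(BJ)/def2-SVP and -14.4 kcal/mol at ωB97M-V/def2-TZVP; the shift is +3.2 kcal/mol. For this class (191 counted steps), the shift has a median of +8.4 kcal/mol, eight of ten from +2.1 kcal/mol to +10.9 kcal/mol; among those counted, this step lies inside that span. Given a further step of the class, add 8.4 kcal/mol to its reaction energy at B3LYP-D3(BJ)/def2-SVP to estimate the one at ωB97M-V/def2-TZVP, usually to within 6.3 kcal/mol (how far that span reaches from its median); that margin is on the change of level alone; the margin, 6.3 kcal/mol, is more than half of the median's 8.4 kcal/mol: the rule tells which way the reaction energy shifts rather than by how much. For this step the rule yields -17.6 kcal/mol plus 8.4 kcal/mol, that is -9.2 kcal/mol, where ωB97M-V/def2-TZVP gives -14.4 kcal/mol, 5.2 kcal/mol away, inside the margin; the rule aside, only 3.2 kcal/mol separates the value at B3LYP-D3(BJ)/def2-SVP from the value at ωB97M-V/def2-TZVP: the estimate lies further off than that.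

How often such an estimate holds was counted on some computed cases of the class; for further cases it may hold less often.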